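Two bonds have to change in `n1[c:6](c(nc(N)c1C(=O)N=C(N)N)NC1CC1)[Cl:3].[NH2:4]CCC>>C(=NC(c1n[c:6](c(NC2CC2)nc1N)[NH2+:4]CCC)=O)(N)N.[Cl-:3]`: C6-N4 forms and C6-Cl3 breaks. The step is an attack by a neutral amine on a heteroaryl carbon that bears chlorine. The ring of the substrate has six atoms, two of them nitrogen. Both reactants are neutral. On the product side N4 bears a formal positive charge and Cl3 is a chloride anion.

What has to be known next is what the word barrier refers to for this step. One saddle point lies between these two sides, but how high is it? In which kind of energy is that height quoted, and from which zero? Every height needs a stated convention: the scale is gas-phase electronic energy, from the separate molecules, where nothing else is named. The source of both geometries and energies is a neural network potential, OrbMol v2.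

How high is the saddle point on that convention? The calculation shows a 29.5 kcal/mol barrier above the separated molecules, in electronic energy. The path was followed from a single starting conformer.

Is bare electronic energy the quantity a sceptic ought to accept, though? The next kind to test is free energy, and its low modes need a word. In the treatment of low modes after Grimme, the entropy of each vibration lies between that of a harmonic oscillator and that of a free rotor, closer to the rotor the softer the vibration, while zero-point energy and enthalpy stay harmonic. With that treatment the same saddle point carries a 44.0 kcal/mol barrier above the separated molecules, in free energy (low modes treated after Grimme, at 298 K and 1 atm). In free energy, the barrier from the separated molecules is 14.5 kcal/mol higher than in electronic energy.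

Does the height also depend on where the count begins? Do the two partners count as apart, or as a bound pair in contact? For the bound pair, the saddle point has a 35.8 kcal/mol barrier above the two partners' complex, in electronic energy. The electronic barrier is 6.3 kcal/mol higher from the two partners' complex than from the isolated molecules. And what does the other kind of energy say for that same pair? The saddle point has a 37.6 kcal/mol barrier above the partners' complex, in free energy.

Where does the step lead? The step has a -13.7 kcal/mol reaction energy between the minima at either end, where the products lie together as an ion pair (a count that starts at the reactant complex), in electronic energy. The potential stands in for ωB97M-V/def2-TZVPD. A shift fitted to DFT on similar steps lowered the energy of the saddle point by three tenths of a kcal/mol.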